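`COC(=O)C[C:1]1=[C:5](Cl)[C:8](=[O:2])[C:6](=[O:3])[O:4]1`

Which bonds change when this chlorinated ring gives off carbon monoxide, and how high is the barrier?

Start with the groups on the ring, as drawn. The five-membered ring holds C1, C5, C8, C6 and O4. C1 bears a side chain, a methylene carrying a methyl ester group, and it is bonded to the ring oxygen O4 and, by a double bond, to C5. C5 bears a chlorine. C8 and C6 are neighbours joined by a single bond, and each is a carbonyl carbon: O2 sits on C8 and O3 on C6. C6 is also bonded to O4, and that bond closes the ring. The reaction as drawn, with its labels, is `COC(=O)C[C:1]1=[C:5](Cl)[C:8](=[O:2])[C:6](=[O:3])[O:4]1>>COC(=O)C[C:1]([C:5](Cl)=[C:8]=[O:2])=[O:4].[C-:6]#[O+:3]`.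

As drawn, from left to right, this step is a loss of carbon monoxide from a furan-2,3-dione to an alpha-oxoketene.

Two bonds of the ring break: O4-C6 and C6-C8. C6 then has O3 as its only partner, and the two atoms leave as a separate molecule, with the double bond C6-O3 of the ring now drawn as the triple bond of carbon monoxide. The remaining chain is open, and O4 stays on C1. O4-C1 rises to a double bond, which makes C1 a ketone carbon that still bears the side chain. C5-C1 drops to a single bond. C8-C5 rises to a double bond, and C8, which bears O2, is now the middle carbon of a ketene. C5 keeps its chlorine. No atom of the side chain belongs to the bonds that change.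

On geometries from B3LYP-D3(BJ)/def2-SVP throughout: electronic energies in the gas phase, with barriers from the reactant at its lowest located minimum.

The barrier of this step: 30.4 kcal/mol at M06-2X/def2-TZVP; 29.4 kcal/mol at ωB97M-V/def2-TZVP; the move, -1.0 kcal/mol.

Among the 219 steps of its class computed alike the median move is -1.0 kcal/mol; between -1.5 kcal/mol and -0.4 kcal/mol lie eight of ten: this step lies inside that span.

A next step of this class computed alike: its barrier at M06-2X/def2-TZVP plus the class's median, give or take 0.6 kcal/mol, is what to expect at ωB97M-V/def2-TZVP: it held in eight of ten or more of these steps.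

Held against this step: the sum, 29.4 kcal/mol, lies 0.0 kcal/mol from the barrier at ωB97M-V/def2-TZVP, 29.4 kcal/mol: inside the allowance.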